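What can be read off the drawing before any number is asked for? The reactant `C[C:8](C[CH:1]=[O:2])([NH2:5])[CH2:3]O` has a quaternary carbon, C8, that carries four things: a methyl group, the amino group with N5 and H5, the hydroxymethyl carbon C3, and a methylene link that ends in the aldehyde C1 with its oxygen O2. The product `[H]/[N:5]=[C:8](\C)C[CH:1]([OH:2])[CH2:3]O` has C3 on C1, the former H5 on O2, and a double bond between C8 and N5. Reading one drawing against the other, C8-C3 breaks and C3-C1 forms. N5-H5 breaks and O2-H5 forms. C8-N5 rises to a double bond and C1-O2 drops to a single bond. The reacting atoms N5, H5, O2, C1, C3 and C8 close a ring of six atoms at the transition state.

What would one expect from this alone? The forecaster reasoned that the carbon shift is the hard part, since the bond to be broken is a plain single bond between saturated carbons and the migrating carbon has nothing to spread out developing charge. The forecaster thought that the proton transfer from nitrogen to oxygen should be easy and should answer to charge gathering on O2. It reasoned that the carbon skeleton would therefore move first and that H5 would leave N5 only afterwards. The forecaster judged that this delay should give the path a second, separate phase of proton motion, so that the change would run in two stages. The forecaster assumed a reaction with little energy change overall and so expected a central transition state. The barrier was expected to be that of an unactivated alkyl transfer through a cyclic arrangement.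

Before any of this can be tested, two conventions have to be fixed. For the energies: energies are given in electronic energy at B3LYP-D3(BJ)/def2-SVP in the gas phase, unless something else is named, and a barrier is counted from the minimum at the reactant end of the path. For the bonds: charges are IAO charges and bond orders are Wiberg bond orders in the IAO basis.

Where do the four forming and breaking bonds stand at the start of the stretch, and what has already been paid there? The calculation finds that at 3% of the stretch of the path in which the bonds change the electronic energy at B3LYP-D3(BJ)/def2-SVP in the gas phase is 27.8 kcal/mol above the minimum at the reactant end of the path, with C3-C1 at 2.53 Å (bond order 0.02), O2-H5 at 1.97 Å (0.04), C8-C3 at 1.86 Å (0.81), N5-H5 at 1.02 Å (0.88).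

The next thing to know is where the top lies. The transition state comes at 55% of the stretch of the path in which the bonds change. Position of the saddle: the blind forecast that the transition state would be central does not hold: judged by how far the bond changes have come, the transition state is early.

How high is that top? The path's own level gives a 61.5 kcal/mol barrier in electronic energy above the minimum at the reactant end of the path at B3LYP-D3(BJ)/def2-SVP in the gas phase. A single-point energy on the same geometry yields a 69.4 kcal/mol barrier in electronic energy above the minimum at the reactant end of the path at ωB97M-V/def2-TZVP//B3LYP-D3(BJ)/def2-SVP in the gas phase. As for the height, the blind forecast of 42.0 kcal/mol for the barrier in electronic energy above the minimum at the reactant end of the path at B3LYP-D3(BJ)/def2-SVP in the gas phase lies 19.5 kcal/mol under the calculated value.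

What about the proton past the top? The place to look is a point on the descent, where the two bonds to H5 can be set beside the two bonds to C3. There, at 74% of the stretch of the path in which the bonds change the electronic energy at B3LYP-D3(BJ)/def2-SVP in the gas phase is 52.4 kcal/mol above the minimum at the reactant end of the path, with C3-C1 at 1.87 Å (bond order 0.75), O2-H5 at 1.51 Å (0.26), C8-C3 at 2.57 Å (0.05), N5-H5 at 1.14 Å (0.63).

Which bond goes when? For the carbon that leaves, C8-C3 is half changed at 38% of the stretch of the path in which the bonds change. For the proton, N5-H5 is half changed at 82% of that stretch, and along the path N5-H5 and O2-H5 change together. On the sequence of these two breaking bonds, the blind forecast that C8-C3 would change before N5-H5 along the path holds: along the path C8-C3 changes before N5-H5.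

One question is left, namely whether the proton's motion counts as a phase of its own. The forecast that the path would run in two stages does not hold: along the path the bonds change in one stage.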